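Let us start with what is drawn. In `C/[CH:9]=[O+:4]/[O-:1]` the carbon C9 carries a methyl group and a hydrogen, and it is double-bonded to O4, which bears the formal positive charge and holds the negatively charged terminal O1. In `COC[CH:7]=[O:3]` the aldehyde carbon C7 carries a hydrogen and a methoxymethyl group, and it is double-bonded to O3. The product is `COC[C@@H:7]1[O:1][O:4][C@@H:9](C)[O:3]1`, a five-membered ring with three oxygens. To get there, C9-O3 forms and O1-C7 forms, while C9-O4 drops to a single bond and O3-C7 drops to a single bond.

What would one say with no computer at hand? The forecaster reasoned that the three-atom unit from O1 to C9 is a high-energy, eager partner. It reasoned that the two pairs of reacting ends carry complementary polarity, and that the methoxymethyl group should leave C7 open to attack. The forecaster thought that the two molecules already attract each other, so it expected only a small positive climb above the free partners. For the reaction energy the forecaster argued that two pi bonds would be traded for two carbon-oxygen sigma bonds, and that the charge separation would be quenched, so a strong release was expected.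

Now we need a convention: unless something else is named, an energy here is an electronic energy at ωB97M-V/def2-TZVP on geometries from B3LYP-D3(BJ)/def2-SVP in the gas phase, and a barrier is counted from the separated molecules. For the saddle point we then write on the board a -13.9 kcal/mol barrier in electronic energy above the separated molecules at ωB97M-V/def2-TZVP//B3LYP-D3(BJ)/def2-SVP in the gas phase. On the height of that climb: the blind forecast of 3.0 kcal/mol for the barrier in electronic energy above the separated molecules at ωB97M-V/def2-TZVP//B3LYP-D3(BJ)/def2-SVP in the gas phase came out 16.9 kcal/mol too high. The other side of the equation comes with a -58.8 kcal/mol reaction energy in electronic energy between the separate, relaxed molecules of the two sides at ωB97M-V/def2-TZVP//B3LYP-D3(BJ)/def2-SVP in the gas phase. The blind forecast of -45.0 kcal/mol for the reaction energy in electronic energy between the separate, relaxed molecules of the two sides at ωB97M-V/def2-TZVP//B3LYP-D3(BJ)/def2-SVP in the gas phase came out 13.8 kcal/mol too high.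

Next we walk through the kinds of energy. With the vibrations at their lowest level included, going from electronic energy to electronic energy with zero-point energy at B3LYP-D3(BJ)/def2-SVP in the gas phase raises the barrier, counted from the separated molecules, by 1.9 kcal/mol. The enthalpy of activation is the difference in heat content between the saddle point and its starting point, thermal terms included. For it, going from electronic energy to enthalpy at B3LYP-D3(BJ)/def2-SVP in the gas phase raises the barrier, counted from the separated molecules, by 1.3 kcal/mol. The step after that is where the board changes: going from electronic energy to free energy (harmonic, 1 atm) at B3LYP-D3(BJ)/def2-SVP in the gas phase raises the barrier, counted from the separated molecules, by 13.9 kcal/mol. With the low modes treated differently, going from electronic energy to free energy (low modes after Grimme, 1 atm) at B3LYP-D3(BJ)/def2-SVP in the gas phase raises the barrier, counted from the separated molecules, by 14.6 kcal/mol. Changing the standard state, we arrive at a -1.9 kcal/mol barrier in free energy (harmonic, 1 M) above the separated molecules at ωB97M-V/def2-TZVP//B3LYP-D3(BJ)/def2-SVP in the gas phase.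

From where else can we count? The two partners form a complex on their way in, and counted from the complex of the two partners the barrier in electronic energy at B3LYP-D3(BJ)/def2-SVP in the gas phase is 15.4 kcal/mol higher than counted from the separated molecules. The depth of the complex is no sharp number here: in a double-zeta basis close partners borrow each other's basis functions, and that lowers both the complex and the transition state by a few kcal/mol against the separated molecules. From that complex the calculation finds a 0.1 kcal/mol barrier in electronic energy above the complex of the two partners at ωB97M-V/def2-TZVP//B3LYP-D3(BJ)/def2-SVP in the gas phase.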